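`C=CC[N+:8](=[CH2:6])[O-:1].C[C:9]#[CH:5]>>C=CC[N:8]1[CH2:6][C:9](C)=[CH:5][O:1]1`

`C=CC[N+:8](=[CH2:6])[O-:1].c1ccc([C:9]#[CH:5])nc1>>C=CC[N:8]1[CH2:6][C:9](c2ccccn2)=[CH:5][O:1]1`

As drawn, from left to right, either reaction is a 1,3-dipolar cycloaddition of a nitrone to an alkyne.

What stays the same in the methyl member and the 2-pyridyl member is the nitrone. Its N8 carries a formal positive charge and holds O1, which carries a formal negative charge, the methylene carbon C6 through a double bond, and an allyl group through a single bond. The double bond of the allyl group lies outside the labelled atoms and passes unchanged into the product. The partner in each member is a terminal alkyne, in which C5 bears a hydrogen and is joined to C9 by a triple bond. Two bonds form in each reaction, C6-C9 and O1-C5. C6-N8 drops to a single bond, and C9-C5 drops to a double bond. The one group that is changed stands on C9, an atom of the new bond C6-C9: a methyl group in the methyl member, and in the 2-pyridyl member a pyridine ring, attached through the ring carbon next to the ring nitrogen. Each product holds a ring of five atoms, O1, N8, C6, C9 and C5, with the allyl group on N8 and the varied group still on C9.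

The kind of energy and the medium stay the same throughout: electronic energy, in the gas phase; no lower barrier is named where the two lie within 1.0 kcal/mol; either member's barrier starts from the separated molecules; both levels are asked on one set of geometries, optimised at B3LYP-D3(BJ)/def2-SVP.

At B3LYP/def2-SVP the calculation gives 16.4 kcal/mol for the methyl member and 12.5 kcal/mol for the 2-pyridyl member, a gap of 3.9 kcal/mol with the 2-pyridyl member as the lower.

At B3LYP-D3(BJ)/def2-SVP one finds a barrier of 10.3 kcal/mol for the methyl member and of 4.8 kcal/mol for the 2-pyridyl member; between the two lies a gap of 5.5 kcal/mol, the 2-pyridyl member being the lower.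

From B3LYP/def2-SVP to B3LYP-D3(BJ)/def2-SVP the methyl member's barrier moves by -6.1 kcal/mol and the 2-pyridyl member's by -7.7 kcal/mol; the gap between the two, counted as the 2-pyridyl member's barrier less the methyl member's, changes from -3.9 kcal/mol to -5.5 kcal/mol, by 1.6 kcal/mol.

With 266 pairs of 274 reactions of this class counted, a gap moves by 0.6 kcal/mol in the median where a barrier moves by 7.4 kcal/mol (sizes alone), and by 1.1 kcal/mol or less in eight pairs of ten; among the 181 pairs with a called gap at B3LYP/def2-SVP the order is the same at B3LYP-D3(BJ)/def2-SVP for 157, the other way round for 2 and too close to call for 22; this pair is among those counted.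

Should a further pair of this class come up, the estimate of the gap at B3LYP-D3(BJ)/def2-SVP is the gap at B3LYP/def2-SVP, to within 1.1 kcal/mol in eight cases of ten; the barriers themselves move at least twice as far: 7.4 kcal/mol in the median against 0.6 kcal/mol; the 1.1 kcal/mol comes from the spread of the gaps' moves and holds nothing of the error of either level.

The gap of this pair moves by 1.6 kcal/mol, which lies beyond the 1.1 kcal/mol of eight in ten; the pair's order holds: the 2-pyridyl member has the lower barrier at B3LYP/def2-SVP and at B3LYP-D3(BJ)/def2-SVP.

How often such an estimate holds was counted on some computed cases of the class; for further cases it may hold less often.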